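The forecaster's first thought on seeing `C=C(C#N)OC(N)=O` and `N#CC(=O)CC(N)=O` was of a carbamoyl group that wanders from oxygen to carbon. I follow that thought with the labels in hand, using `N#C[C:2]([O:3][C:6](N)=O)=[CH2:5]>>N#C[C:2](=[O:3])[CH2:5][C:6](N)=O`. C6 is the carbamoyl carbon. It is bonded to O3. O3 is bonded to C2, which also carries the cyano group. C5 is the methylene end of the double bond. So C6-O3 breaks. C5-C6 forms. C2-O3 rises to a double bond. C5-C2 drops to a single bond. I commit to that list and move on.

Now the forecast. The forecaster reasoned that the four atoms would have to close into a cramped cyclic arrangement in a single step. It reasoned that such a shift should be geometrically and electronically costly. Then it looked for relief. The forecaster argued that the cyano group would steady negative charge on the enolate-like part. It thought that the amino group would steady positive character on the departing carbamoyl carbon. The forecaster pictured something close to a cation resting over an anion, and it expected this to take a good deal off the cost of a purely covalent shift. On the geometry, the forecaster assumed that the tight ring would force both partial bonds to be long. It expected a transition state that would be central.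

I turn to the calculation, geometry first. The reacting atoms form a ring of four atoms at the saddle point. I take the new bond. The optimised saddle point has C5-C6 at 2.21 Å at the transition state. For scale, the same contact ends as C5-C6 at 1.54 Å at the product end of the path. On that distance, the blind forecast of 2.15 Å for C5-C6 at the transition state came out 0.06 Å too short, which counts as a hit.

Next, the bond that goes. It starts as C6-O3 at 1.38 Å at the reactant end of the path. At the saddle point I find C6-O3 at 1.96 Å at the transition state. The forecast of 1.85 Å for C6-O3 came out 0.11 Å too short, which counts as a hit.

How far has each bond come? I need a convention here: bond orders are Wiberg bond orders in the IAO basis and charges are IAO charges, at B3LYP-D3(BJ)/def2-SVP. The two partial bonds show a C5-C6 bond order of 0.31 at the transition state and a C6-O3 bond order of 0.33. In terms of progress, C5-C6 has made 33% of its change in bond order, and C6-O3 has made 66% of its change in bond order. The two bonds of the enol backbone stand at a C2-O3 bond order of 1.41 and a C5-C2 bond order of 1.35. I note also that on average the two forming and breaking bonds stand at 50% of their change in bond order. As to where the saddle point lies on the path, the blind forecast that the transition state would be central holds: the saddle point is central.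

One more look at the path as a whole: the path runs in one stage.

Now the energies. The convention comes before any of them: the level is ωB97M-V/def2-TZVP//B3LYP-D3(BJ)/def2-SVP in the gas phase and the energies are given in electronic energy, unless something else is named; a barrier is counted from the minimum at the reactant end of the path. Between the two ends, the computed result is a -4.6 kcal/mol reaction energy in electronic energy between the minima at the two ends of the path at ωB97M-V/def2-TZVP//B3LYP-D3(BJ)/def2-SVP in the gas phase. Then the climb. I check the other functionals to see the spread. One gives a barrier of 59.2 kcal/mol in electronic energy above the minimum at the reactant end of the path at B3LYP-D3(BJ)/def2-SVP in the gas phase. Another gives a barrier of 65.5 kcal/mol in electronic energy above the minimum at the reactant end of the path at M06-2X/def2-TZVP//B3LYP-D3(BJ)/def2-SVP in the gas phase. The number I keep is a barrier of 61.6 kcal/mol in electronic energy above the minimum at the reactant end of the path at ωB97M-V/def2-TZVP//B3LYP-D3(BJ)/def2-SVP in the gas phase. For the height of the step, the blind forecast of 38.0 kcal/mol for the barrier in electronic energy above the minimum at the reactant end of the path at ωB97M-V/def2-TZVP//B3LYP-D3(BJ)/def2-SVP in the gas phase came out 23.6 kcal/mol too low.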